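`FC(F)(F)[C:6](=[NH:7])[O:1][CH2:5]/[CH:4]=[CH:9]/C1CCC1`

Let us begin with what sits where. A trifluoromethyl group stands on C6, and C6 is bonded to N7, which bears one hydrogen, and to O1. O1 is bonded to the methylene carbon C5, C5 to C4, and C4 is double-bonded to C9, which carries the cyclobutyl ring. Here is the step on the board: `FC(F)(F)[C:6](=[NH:7])[O:1][CH2:5]/[CH:4]=[CH:9]/C1CCC1>>FC(F)(F)[C:6]([NH:7][C@H:9](C1CCC1)[CH:4]=[CH2:5])=[O:1]`. Reading from left to right, N7-C9 forms, O1-C5 breaks, C6-O1 rises to a double bond, C5-C4 rises to a double bond, N7-C6 drops to a single bond and C4-C9 drops to a single bond.

The step drawn here, read from left to right, is a [3,3]-sigmatropic rearrangement of an allylic imidate to an amide (the Overman type).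

At the saddle point the reacting atoms form a ring of six atoms, a chair. From the structures alone, one would expect the product side to lie below the reactant. The forecaster reasoned that the amide would gain a strong carbonyl bond. It argued that the trifluoromethyl group would hurt the imidate nitrogen lone pair more than it would hurt the amide. The terminal alkene should cost something, but the forecaster judged that amide formation would outweigh that cost. For the climb, the forecaster pictured a concerted cyclic path with considerable charge separation. It reasoned that polarization by the trifluoromethyl group would lower the barrier. It thought that C9 would support cationic character in the allyl fragment.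

Now we need an energy. Here the level is ωB97M-V/def2-TZVP//B3LYP-D3(BJ)/def2-SVP in the gas phase, energies are told in electronic energy and a barrier is measured from the reactant at its lowest located minimum, save where something else is named. The calculation finds a barrier of 34.2 kcal/mol at ωB97M-V/def2-TZVP//B3LYP-D3(BJ)/def2-SVP in the gas phase, in electronic energy, above the reactant at its lowest located minimum. The blind forecast of 26.0 kcal/mol for the barrier in electronic energy above the reactant at its lowest located minimum at ωB97M-V/def2-TZVP//B3LYP-D3(BJ)/def2-SVP in the gas phase proved 8.2 kcal/mol too low.

From where do we count? The path itself offers a second zero. From there we have a barrier of 26.6 kcal/mol at ωB97M-V/def2-TZVP//B3LYP-D3(BJ)/def2-SVP in the gas phase, in electronic energy, above the minimum at the reactant end of the path.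

Now we turn to the level of theory. Keeping the structures of the saddle point and of the minima on both sides as B3LYP-D3(BJ)/def2-SVP gave them, the barrier in electronic energy above the reactant at its lowest located minimum in the gas phase is 29.4 kcal/mol at B3LYP-D3(BJ)/def2-SVP, 35.4 kcal/mol at M06-2X/6-311+G(d,p), 33.7 kcal/mol at PBE0-D3(BJ)/def2-SVP, 33.3 kcal/mol at ωB97X-D/6-311+G(d,p) and 34.2 kcal/mol at ωB97M-V/def2-TZVP. Let us take the shifts one at a time. We start here: set against B3LYP-D3(BJ)/def2-SVP, M06-2X/6-311+G(d,p)//B3LYP-D3(BJ)/def2-SVP raises the barrier, counted from the reactant at its lowest located minimum, by 6.0 kcal/mol; both barriers are in electronic energy in the gas phase. Next on the board: set against B3LYP-D3(BJ)/def2-SVP, PBE0-D3(BJ)/def2-SVP//B3LYP-D3(BJ)/def2-SVP raises the barrier, counted from the reactant at its lowest located minimum, by 4.3 kcal/mol; both barriers are in electronic energy in the gas phase. And the third entry: set against B3LYP-D3(BJ)/def2-SVP, ωB97X-D/6-311+G(d,p)//B3LYP-D3(BJ)/def2-SVP raises the barrier, counted from the reactant at its lowest located minimum, by 3.9 kcal/mol; both barriers are in electronic energy in the gas phase.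

Last, we add the solvents. For acetonitrile we write two lines: going from the gas phase to a conductor-like polarizable continuum model of acetonitrile at B3LYP-D3(BJ)/def2-SVP, in electronic energy, lowers the barrier, counted from the reactant at its lowest located minimum, by 3.3 kcal/mol, and going from the gas phase to the SMD (solvation model based on density) continuum model of acetonitrile at B3LYP-D3(BJ)/def2-SVP, in electronic energy, lowers the barrier, counted from the reactant at its lowest located minimum, by 3.2 kcal/mol. For toluene we write two more: going from the gas phase to a conductor-like polarizable continuum model of toluene at B3LYP-D3(BJ)/def2-SVP, in electronic energy, lowers the barrier, counted from the reactant at its lowest located minimum, by 1.7 kcal/mol, and going from the gas phase to the SMD (solvation model based on density) continuum model of toluene at B3LYP-D3(BJ)/def2-SVP, in electronic energy, lowers the barrier, counted from the reactant at its lowest located minimum, by 1.5 kcal/mol.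

Where does the step lead? The step has a -16.5 kcal/mol reaction energy at ωB97M-V/def2-TZVP//B3LYP-D3(BJ)/def2-SVP in the gas phase, in electronic energy, between the reactant and the product, each at its lowest located minimum. The blind forecast of -17.0 kcal/mol for the reaction energy in electronic energy between the reactant and the product, each at its lowest located minimum at ωB97M-V/def2-TZVP//B3LYP-D3(BJ)/def2-SVP in the gas phase proved 0.5 kcal/mol too low, which counts as a hit. The path has a -23.5 kcal/mol reaction energy at ωB97M-V/def2-TZVP//B3LYP-D3(BJ)/def2-SVP in the gas phase, in electronic energy, between the minima at the two ends of the path. We also write down a -24.7 kcal/mol reaction energy at B3LYP-D3(BJ)/def2-SVP in the gas phase, in electronic energy, between the minima at the two ends of the path.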